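`FC(F)(F)[c:5]1nc[cH:9][n:3][n:6]1.COC(=O)CC[C:7]#[CH:4]`

Four bonds are at stake here, C5-C7, C9-C4, C5-N6 and N3-C9, and the reaction as drawn carries their atom labels: `FC(F)(F)[c:5]1nc[cH:9][n:3][n:6]1.COC(=O)CC[C:7]#[CH:4]>>COC(=O)CC[c:7]1[c:5](C(F)(F)F)nc[cH:9][cH:4]1.[N:3]#[N:6]`. As drawn, from left to right, this step is a Diels-Alder reaction of a triazine or pyridazine with an alkyne in which dinitrogen leaves in the same kinetic step. From the saddle point the path followed at this level leads down to the aromatic ring and dinitrogen and passes the bicyclic adduct's geometry without stopping at a minimum.

The left-hand reactant, `FC(F)(F)[c:5]1nc[cH:9][n:3][n:6]1`, is a triazine, a six-membered ring of three nitrogen and three carbon atoms. Within that ring N3 and N6 are neighbours, N6 is bonded to C5, and N3 is bonded to C9. C5 carries the trifluoromethyl group, and its other ring neighbour is the third nitrogen atom. C9 carries a hydrogen atom. The other reactant, `[CH:4]#[C:7]CCC(=O)OC`, is a methyl ester whose chain ends in a terminal alkyne. C7 and C4 are the two alkyne carbons: C7 carries the two methylene groups that link it to the ester group, and C4 carries a hydrogen atom. On the product side C5-C7 and C9-C4 are new bonds, and C5-N6 and N3-C9 are gone. One product, `COC(=O)CC[c:7]1[cH:4][cH:9]cn[c:5]1C(F)(F)F`, is a pyridine, a six-membered ring of one nitrogen and five carbon atoms. Its ring runs from C7 through C5, the nitrogen atom, an unlabelled carbon, C9 and C4 back to C7. The trifluoromethyl group on C5 and the ester chain on C7 stand on neighbouring ring atoms, and C5 is also bonded to the ring nitrogen. The other product, `[N:3]#[N:6]`, is dinitrogen, in which N3 and N6 are joined by a triple bond.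

By reaction energy is meant the difference between the separate, relaxed molecules of the two sides; one set of geometries, optimised at B3LYP-D3(BJ)/def2-SVP, serves both levels; the energies are electronic, in the gas phase. The reaction energy of this step is -103.5 kcal/mol at M06-2X/def2-TZVP, -104.9 kcal/mol at ωB97M-V/def2-TZVP, a shift of -1.4 kcal/mol. Within the class, over 296 counted steps, the same change of level shifts the reaction energy by -1.4 kcal/mol in the median, by -1.8 kcal/mol to -0.9 kcal/mol in eight of ten; this step, one of those counted, lies inside that span. As to a further step of the class, take 1.4 kcal/mol off the value at M06-2X/def2-TZVP, and the result estimates that step's reaction energy at ωB97M-V/def2-TZVP, with a margin of 0.5 kcal/mol, as far as that span reaches from the median; it is the shift's spread that the margin measures: how near either level comes to the true value is another matter. On this step -103.5 kcal/mol less 1.4 kcal/mol gives -104.9 kcal/mol, which is the value computed at ωB97M-V/def2-TZVP to the tenth; if the 1.4 kcal/mol is left out, the gap comes to 1.4 kcal/mol.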